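What does `COC(=O)C[CH-:9][N+:8](C)(C)[CH2:6][CH3:7]>>[CH2:7]=[CH2:6].COC(=O)C[CH2:9][N:8](C)C` actually do, how high is its barrier, and what does its transition state look like?

Let us begin with what the forecaster could see, and what it could not. It saw the structures, the bonds that change, the level and the medium. It saw no number from the calculation. You can read the same things off the drawing. C9 carries the formal negative charge and N8 the formal positive charge, and these two atoms are bonded to each other. C9 also holds a methylene that leads to the ester group. N8 bears two methyl groups and an ethyl group, attached through C6, and H7 sits on C7 at the end of that ethyl group. On the right of the arrow, the former H7 stands on C9, nitrogen is neutral, and C6 and C7 have left as ethylene. So H7-C9 forms, H7-C7 breaks, C6-N8 breaks, and C7-C6 rises to a double bond.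

As drawn, from left to right, this step is an alpha',beta elimination of a free ammonium ylide over five centres, the ylide carbon taking the beta hydrogen, giving an alkene and a tertiary amine.

Now follow the forecaster's thinking. The forecaster reasoned that the ester group would stabilise the carbanion and make C9 a weaker base. It reasoned that abstracting the unactivated hydrogen on C7 should then cost more than for a bare ylide carbon. The forecaster argued that the positive nitrogen would already weaken C6-N8, and that the cyclic geometry would hold the base right next to its target. From these opposing pushes the forecaster judged that one figure should do for the barrier. The forecaster pictured H7 midway between C7 and C9 at the saddle point, with its two bonds of equal length. The forecaster assumed that bond breaking and forming would be balanced, and that the transition state would be central.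

Now to the calculation. The optimised saddle point has a single imaginary frequency of 316i cm-1, and the path runs in one stage. Three bonds share that motion. Of the stretching of the three forming and breaking bonds in the imaginary mode, C6-N8 makes up 54%. Of the stretching of the three forming and breaking bonds in the imaginary mode, H7-C9 makes up 40%, and of the stretching of the three forming and breaking bonds in the imaginary mode, H7-C7 makes up 6%.

How high is the climb to this point? The level is ωB97M-V/def2-TZVP//B3LYP-D3(BJ)/def2-SVP in the gas phase and the energies are given in electronic energy, unless something else is named; a barrier is counted from the reactant at its lowest located minimum. With the saddle point and the minima on both sides kept as optimised at B3LYP-D3(BJ)/def2-SVP, the barrier in electronic energy above the reactant at its lowest located minimum in the gas phase comes to 9.2 kcal/mol at B3LYP-D3(BJ)/def2-SVP, 10.3 kcal/mol at B3LYP-D3(BJ)/6-31G(d), 16.3 kcal/mol at M06-2X/6-311+G(d,p), 11.8 kcal/mol at PBE0-D3(BJ)/def2-TZVP and 16.5 kcal/mol at ωB97M-V/def2-TZVP. The blind forecast of 30.0 kcal/mol for the barrier in electronic energy above the reactant at its lowest located minimum at ωB97M-V/def2-TZVP//B3LYP-D3(BJ)/def2-SVP in the gas phase came out 13.5 kcal/mol too high. For the whole step, the calculation has a reaction energy of -33.3 kcal/mol in electronic energy between the separate, relaxed molecules of the two sides at ωB97M-V/def2-TZVP//B3LYP-D3(BJ)/def2-SVP in the gas phase.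

Next, look at the atom in transit. The old bond to H7 shows an H7-C7 distance of 1.10 Å at the reactant end of the path, and the saddle point shows an H7-C7 distance of 1.18 Å at the transition state. The forecast of 1.38 Å for H7-C7 came out 0.20 Å too long.

Its new partner is C9. The path ends with an H7-C9 distance of 1.10 Å at the product end of the path, and the saddle point has an H7-C9 distance of 1.82 Å at the transition state. The forecast of 1.38 Å for H7-C9 came out 0.44 Å too short. Set side by side, H7-C9 at the transition state, 1.82 Å, is longer than H7-C7, 1.18 Å.

The third bond is the one to nitrogen. The computed structures give a C6-N8 distance of 1.52 Å at the reactant end of the path and a C6-N8 distance of 1.89 Å at the transition state.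

Let us turn from distances to the electrons around these atoms. The bond orders are of Wiberg's kind, in the IAO basis and the charges are IAO charges, at B3LYP-D3(BJ)/def2-SVP. For the ylide carbon we meet C9 with a charge of -0.49 e at the reactant end of the path, and next C9 with a charge of -0.33 e at the transition state. For the carbon leaving nitrogen we meet C6 with a charge of -0.12 e at the reactant end of the path, and next C6 with a charge of -0.20 e at the transition state.

The saddle point carries an H7-C7 bond order of 0.74, an H7-C9 bond order of 0.20 and a C6-N8 bond order of 0.57. Between the two carbons of the coming ethylene stands a C7-C6 bond order of 1.18.

How far along is each bond, then? H7-C9 has made 20% of its change in bond order, and H7-C7 has made 20% of its change in bond order. At the transition state, H7-C7 and H7-C9 are about equally far along, and along the path H7-C7 and H7-C9 change together. C6-N8 has made 39% of its change in bond order at the transition state, and C6-N8 is further along than H7-C9 at the transition state. At the transition state, C6-N8 is further along than H7-C7. On average the three forming and breaking bonds stand at 26% of their change in bond order at the transition state. The calculation also gives a synchronicity of 0.76 at the transition state. The blind forecast that the transition state would be central does not hold: this is an early transition state.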